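What could the forecaster see, and what could it not? It had the drawn structures and the list of bonds that change. It had no energy, no length and no charge from any calculation. The step as drawn is `N#Cc1ccc(-c2cc[c:9]([N:4]=[N+:6]=[N-:3])[n:5]c2)cc1>>N#Cc1ccc(-c2cc[c:9]3[n:4][n:6][n:3][n:5]3c2)cc1`.

As drawn, from left to right, this step is an azide-tetrazole ring closure.

Read the drawing first. On the left, an azide chain of N4, N6 and N3 hangs on C9 of a pyridine ring, and C9 is bonded to the ring nitrogen N5. A cyano-bearing aryl group stands elsewhere on that ring. On the right, N3 is bonded to N5, and N5-N3 is the one new bond. The product carries a five-membered ring of four nitrogens and one carbon, fused to the six-membered ring.

What has to be known, then? How much does the closure cost, how close must the two nitrogens come, and what does the point of highest energy look like? The forecaster reasoned from the drawing alone. It reasoned that the lone pair of N5 would attack N3, which should act as the electrophilic end once the chain bends. It argued that the cyano group should pull density out of the pyridine ring and leave the N5 lone pair slightly less available. That effect should raise the barrier slightly. The main cost should lie in bending the linear azide and in partly disturbing the bonding along its chain. From those costs the forecaster inferred one figure for the barrier. For the geometry, it pictured a chain already noticeably bent at the transition state. It guessed one length for N5-N3 at that point, between the separation in the reactant and the bond in the product. It concluded that the transition state would be central.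

Now the calculation, one question at a time. Is there a single saddle point between the two ends, or something more complicated? The path runs in one stage, and the saddle point has a single imaginary frequency of 272i cm-1.

Energies need a common footing before anything can be compared, and here it is: the level is ωB97M-V/def2-TZVP//B3LYP-D3(BJ)/def2-SVP in the gas phase and the energies are given in electronic energy, unless something else is named; a barrier is counted from the minimum at the reactant end of the path. What separates the open azide from the closed ring? The calculation arrives at a reaction energy in electronic energy between the minima at the two ends of the path at ωB97M-V/def2-TZVP//B3LYP-D3(BJ)/def2-SVP in the gas phase that comes to -3.4 kcal/mol.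

Does a surrounding medium alter the climb? One continuum treatment comes first, for two media. Going from the gas phase to a conductor-like polarizable continuum model of toluene at B3LYP-D3(BJ)/def2-SVP, in electronic energy, moves the barrier, counted from the reactant at its lowest located minimum, by 0.8 kcal/mol, which counts as about the same. Going from the gas phase to a conductor-like polarizable continuum model of acetonitrile at B3LYP-D3(BJ)/def2-SVP, in electronic energy, lowers the barrier, counted from the reactant at its lowest located minimum, by 1.6 kcal/mol. The density-based treatment comes next, for the same two media. Going from the gas phase to the SMD (solvation model based on density) continuum model of toluene at B3LYP-D3(BJ)/def2-SVP, in electronic energy, lowers the barrier, counted from the reactant at its lowest located minimum, by 1.5 kcal/mol. Going from the gas phase to the SMD (solvation model based on density) continuum model of acetonitrile at B3LYP-D3(BJ)/def2-SVP, in electronic energy, lowers the barrier, counted from the reactant at its lowest located minimum, by 2.5 kcal/mol.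

How much of the height hangs on the choice of method? Here is the height itself, method by method: the barrier in electronic energy above the minimum at the reactant end of the path in the gas phase, always with the saddle point and the minima on both sides as optimised at B3LYP-D3(BJ)/def2-SVP, comes to 21.0 kcal/mol at B3LYP-D3(BJ)/def2-SVP, 20.9 kcal/mol at B3LYP-D3(BJ)/def2-TZVP, 22.9 kcal/mol at M06-2X/6-311+G(d,p), 22.4 kcal/mol at ωB97X-D/def2-SVP and 20.5 kcal/mol at ωB97M-V/def2-TZVP. The blind forecast of 20.0 kcal/mol for the barrier in electronic energy above the minimum at the reactant end of the path at ωB97M-V/def2-TZVP//B3LYP-D3(BJ)/def2-SVP in the gas phase came out 0.5 kcal/mol too low, which counts as a hit.

Next comes the forming bond, and the closed ring gives the reference, with N5-N3 measuring 1.35 Å at the product end of the path. How close do the two nitrogens stand at the top of the climb? The optimised structure has N5-N3 measuring 1.97 Å at the transition state. The forecast of 2.05 Å for N5-N3 came out 0.08 Å too long, which counts as a hit.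

One question remains: what does the transition state look like? A length alone cannot say, so the electrons have to be consulted as well. The charges are IAO charges and the bond orders are of Wiberg's kind, in the IAO basis, at B3LYP-D3(BJ)/def2-SVP. The ring nitrogen carries -0.31 e on N5 at the reactant end of the path and -0.17 e on N5 at the transition state. The end of the chain carries -0.12 e on N3 at the reactant end of the path and -0.07 e on N3 at the transition state. Bond by bond, the saddle point has N5-N3 with a bond order of 0.46, C9-N4 with a bond order of 1.20 and N6-N3 with a bond order of 2.09. For the forming bond, N5-N3 stands at 38% of its change in bond order. As to where the saddle point stands on the path, the blind forecast that the transition state would be central does not hold: the saddle point is early.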